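`[O-:2][c:4]1c(-n2cc(nn2)C(=O)c2cc(OC)c(c(OC)c2)OC)cccc1OC.[CH3:7][Br:1]`

When the oxygen O2 and the bromine Br1 contend for the single carbon C7, how long are the two contacts at the saddle point, and what is the barrier?

The reaction as drawn is `[O-:2][c:4]1c(-n2cc(nn2)C(=O)c2cc(OC)c(c(OC)c2)OC)cccc1OC.[CH3:7][Br:1]>>[CH3:7][O:2][c:4]1c(cccc1OC)-n1cc(C(=O)c2cc(c(OC)c(OC)c2)OC)nn1.[Br-:1]`. What happens here is a displacement of halide from an alkyl halide by an aryloxide.

The structures show one bond that forms, O2-C7, and one that breaks, C7-Br1. In the substrate, O2 carries the formal negative charge and is bonded to C4 of a benzene ring. One ring neighbour of C4 bears a methoxy group, and the other bears a nitrogen of a five-membered triazole ring. That triazole is linked through a ketone carbonyl to a second benzene ring, which has three methoxy groups. C7 in the bromomethane bears three hydrogens and Br1. The substrate is an anion as drawn and the bromomethane is neutral; on the product side the ether is neutral and the bromide is the anion.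

How long are the two reacting bonds at the saddle point? As reference lengths, the calculation gives C7-Br1 of length 1.95 Å at the start of the path and O2-C7 at 1.44 Å at the product end. Between these pictures stands the saddle point, which shows O2-C7 of length 2.00 Å and C7-Br1 at 2.40 Å at the transition state.

What bonding goes with those distances? Here, the charges and the Wiberg bond orders stem from GFN2-xTB. The optimised structure shows a bond order of 0.34 for O2-C7 at the saddle and a bond order of 0.56 for C7-Br1. And what of the bond joining the ring to the oxygen? The saddle point shows a bond order of 1.32 for C4-O2.

Which partner supplies the electrons? The substrate has given up charge at the transition state, and the bromomethane has taken up charge at the saddle point.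

The height of the step remains. OrbMol v2 (a neural network potential) supplied both geometries and energies. Numbers mean gas-phase electronic energy, measured from the two partners' complex, except where stated. For this step the calculation comes to a barrier of 16.4 kcal/mol. The barrier belongs to one starting conformer. The potential was fitted to ωB97M-V in def2-TZVPD.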